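On the board we have a nitrone: a carbon-nitrogen double bond whose carbon carries a methyl group and a hydrogen, whose nitrogen carries an oxide oxygen and an isopropyl group. The product is a nitroso compound in which the isopropyl group sits on carbon.

`C/[CH:8]=[N+:3](\[O-:6])[CH:9](C)C>>C[CH:8]([N:3]=[O:6])[CH:9](C)C`

As drawn, C9-N3 breaks and C8-C9 forms, and the isopropyl group goes from nitrogen to the neighbouring carbon.

The IAO charges on the labelled atoms, at B3LYP-D3(BJ)/def2-SVP, in e, each at the reactant end of the path, at the transition state and at the product end: O6 -0.53, -0.46, -0.24; N3 0.27, 0.04, 0.07; C9 0.01, 0.00, -0.07; C8 -0.10, 0.00, -0.03.

N3 is the nitrogen drawn with the formal positive charge, bonded to the oxide oxygen, to the isopropyl carbon and to the doubly bonded carbon, and the largest shift toward negative charge among the labelled atoms on the way to the transition state is N3's: 0.23 e. C8 is the carbon of the drawn double bond, the one with the methyl group and the hydrogen, and here the largest shift toward positive charge among the labelled atoms on the way to the transition state is C8's: 0.10 e.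

The Wiberg bond orders (IAO basis, at B3LYP-D3(BJ)/def2-SVP) of the bonds that change, again at the reactant end of the path, the transition state and the product end: C8-C9 0.00, 0.33, 0.96; C9-N3 0.90, 0.30, 0.01; N3-O6 1.29, 1.46, 1.92; C8-N3 1.55, 1.39, 0.97.

C9 is the central carbon of the isopropyl group, flanked by two methyl groups, and it is the atom that both of these bonds share; in the calculation, among the bonds that form or break the one furthest along at the transition state is C9-N3, which breaks, at 67% of its change in bond order; the one least far along is C8-C9, which forms, at 34%.

The synchronicity at the transition state is 0.68: it is counted only over the bonds that form or break (C8-C9 and C9-N3), not over those that only change their order, and 1 would mean that all of them have gone through the same share of their change in bond order.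

The Wiberg orders of an atom's own changing bonds, summed at the reactant end of the path, then at the transition state, then at the product end: N3 (C9-N3, N3-O6 and C8-N3): 3.74, 3.15, 2.90, with a value at the transition state that is neither its lowest nor its highest by as much as 0.10; C8 (C8-C9 and C8-N3): 1.55, 1.72, 1.93, with a value at the transition state that is neither its lowest nor its highest by as much as 0.10.

For the passage of the isopropyl group from the nitrogen to the carbon we get a 58.9 kcal/mol barrier in electronic energy above the minimum at the reactant end of the path at ωB97M-V/def2-TZVP//B3LYP-D3(BJ)/def2-SVP in the gas phase.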